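Here is the reaction on the board, with the reacting atoms labelled: `[C:3](#[CH:4])c1ccc(-c2nc(no2)-c2ccc3[nH]ccc3c2)cc1.C1CCCCC1[N:2]=[N+:9]=[N-:1]>>c1c2cc(ccc2[nH]c1)-c1nc(on1)-c1ccc(-[c:3]2[cH:4][n:2](C3CCCCC3)[n:9][n:1]2)cc1`. What comes to mind when you see these structures? The forecaster thought that the azide would have to bend strongly from linearity. It also reasoned that the alkyne would have to bend at both carbons before orbital overlap paid back. The forecaster saw the structures, the changing bonds, the method and what was asked, and no number.

The reaction is a cycloaddition of an azide to a terminal alkyne that gives the 1,4-triazole. Now read the drawing with me. In the substrate, C3 and C4 are joined by the triple bond. C4 carries a hydrogen, and C3 is joined to a benzene ring. In the cyclohexyl azide, N2 carries the cyclohexyl ring, N1 is the terminal nitrogen, and N9 stands between them. In the product, C4-N2 and C3-N1 are new bonds.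

How high should the barrier be? The forecaster reasoned that distortion would be its chief source. It judged the electronic effect of the cyclohexyl group to be minor. It expected the mildly electron-withdrawing oxadiazole to lower the barrier slightly. The remote indole was thought to play essentially no direct role. The forecaster also expected dispersion attraction in the gas phase to trim the electronic energy somewhat.

And the new bonds? The forecaster reasoned that C4-N2 would be the shorter one, because the terminal carbon would be more accessible. It argued that the aryl group should stabilise developing charge on C3, and that C3-N1 would be the longer bond.

Now let us turn to the calculation. Behind both geometries and energies stands the neural network potential OrbMol v2. The potential stands in for ωB97M-V with def2-TZVPD. Energies and geometries both include a correction from a small network taught on related steps at the potential's target DFT level. For all that comes now, gas-phase electronic energy is meant, measured from the separated molecules.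

How high is the climb? The step faces a barrier that comes to 19.6 kcal/mol. The blind guess of 18.0 kcal/mol for the barrier was 1.6 kcal/mol too low. And what lies on the far side? There you find an energy of reaction of -75.9 kcal/mol between the separate, relaxed molecules of both sides. The barrier belongs to one initial conformer.

What does the saddle point look like? Bond orders (Wiberg) and charges come from GFN2-xTB. Among the new bonds, you read C4-N2 with a bond order of 0.28 at the saddle and C3-N1 with a bond order of 0.23. The bonds of the alkyne and the azide appear as C4-C3 with a bond order of 2.53, N2-N9 with a bond order of 1.46 and N9-N1 with a bond order of 2.11.

Now for the distances you were promised. The computed structure shows C4-N2 of length 2.08 Å at the transition state. The forecast of 2.02 Å for C4-N2 proved 0.06 Å too short. Turn now to the aryl-bearing carbon, C3. Here you read a C3-N1 distance of 2.22 Å at the saddle point. The guess of 2.24 Å for C3-N1 proved 0.02 Å too long.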